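Let us look at who sits where: `O=[S@:8]1[O:6][CH2:5][CH:9]=[CH:7][C@@H:1]1c1ccc(Cl)cc1>>O=[S:8]=[O:6].Clc1ccc(/[CH:1]=[CH:7]/[CH:9]=[CH2:5])cc1`. C1 carries the chloroaryl group and is bonded to the ring sulfur S8. C5 is a methylene end bonded to the ring oxygen O6. S8 also bears another oxygen outside the ring, and C7 and C9, joined by a double bond, link C1 to C5. The ring as drawn has six members. As drawn, from left to right, this step is a retro-hetero-Diels-Alder loss of sulfur dioxide from a sultine to a diene. On the board, C1-S8 breaks and C5-O6 breaks, while C7-C9 drops to a single bond and C1-C7 and C9-C5 each rise to a double bond. O6-S8 rises to a double bond as well. At the saddle point the reacting atoms form a ring of six atoms, and the shape is exo.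

What should all of that cost? The forecaster reasoned that the aryl group on C1 should ease the stretching of C1-S8. It reasoned that delocalization in the transition state should help keep the climb down. It thought that relief in the puckered ring with its pyramidal sulfur should help too. The forecaster reasoned that the step should still cost energy overall, because the sigma bonds lost would outweigh the new pi bond and the recovered sulfur dioxide. It thought that conjugation of the diene into the chloroaryl ring should trim that cost.

Now we need numbers, and a convention for them: energies are given in electronic energy at ωB97M-V/def2-TZVP//B3LYP-D3(BJ)/def2-SVP in the gas phase, unless something else is named, and a barrier is counted from the reactant at its lowest located minimum. For this saddle point the calculation gives a barrier of 26.0 kcal/mol in electronic energy above the reactant at its lowest located minimum at ωB97M-V/def2-TZVP//B3LYP-D3(BJ)/def2-SVP in the gas phase. The blind forecast of 22.0 kcal/mol for the barrier in electronic energy above the reactant at its lowest located minimum at ωB97M-V/def2-TZVP//B3LYP-D3(BJ)/def2-SVP in the gas phase lies 4.0 kcal/mol under the calculated value.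

Next we freeze the structures and change only the method applied to them. Side by side on the board, keeping the structures of the saddle point and of the minima on both sides as B3LYP-D3(BJ)/def2-SVP gave them, the barrier in electronic energy above the reactant at its lowest located minimum in the gas phase is 17.7 kcal/mol at B3LYP-D3(BJ)/def2-SVP, 17.3 kcal/mol at B3LYP-D3(BJ)/6-31G(d), 14.4 kcal/mol at B3LYP-D3(BJ)/def2-TZVP, 24.1 kcal/mol at ωB97X-D/def2-TZVP and 26.0 kcal/mol at ωB97M-V/def2-TZVP. We take the shifts one at a time, each against the method of the geometry. In electronic energy in the gas phase, the change from B3LYP-D3(BJ)/def2-SVP to B3LYP-D3(BJ)/6-31G(d)//B3LYP-D3(BJ)/def2-SVP moves the barrier, counted from the reactant at its lowest located minimum, by 0.4 kcal/mol, which counts as about the same. Next on the board, in electronic energy in the gas phase, the change from B3LYP-D3(BJ)/def2-SVP to B3LYP-D3(BJ)/def2-TZVP//B3LYP-D3(BJ)/def2-SVP lowers the barrier, counted from the reactant at its lowest located minimum, by 3.3 kcal/mol. Then, in electronic energy in the gas phase, the change from B3LYP-D3(BJ)/def2-SVP to ωB97X-D/def2-TZVP//B3LYP-D3(BJ)/def2-SVP raises the barrier, counted from the reactant at its lowest located minimum, by 6.4 kcal/mol.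

Now for where the step leads. The path closes with a 4.0 kcal/mol reaction energy in electronic energy between the minima at the two ends of the path at ωB97M-V/def2-TZVP//B3LYP-D3(BJ)/def2-SVP in the gas phase. The geometry's method finds a 5.4 kcal/mol reaction energy in electronic energy between the minima at the two ends of the path at B3LYP-D3(BJ)/def2-SVP in the gas phase. The separate molecules give a 6.2 kcal/mol reaction energy in electronic energy between the separate, relaxed molecules of the two sides at ωB97M-V/def2-TZVP//B3LYP-D3(BJ)/def2-SVP in the gas phase. The blind forecast of 9.0 kcal/mol for the reaction energy in electronic energy between the separate, relaxed molecules of the two sides at ωB97M-V/def2-TZVP//B3LYP-D3(BJ)/def2-SVP in the gas phase lies 2.8 kcal/mol over the calculated value.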